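`Fc1cccc([N:7]=[N+:2]=[N-:6])c1.CO/[CH:4]=[CH:5]/[N+](=O)[O-]`

Two bonds have to be made here, N7-C4 and N6-C5, and we start by writing the whole step on the board: `Fc1cccc([N:7]=[N+:2]=[N-:6])c1.CO/[CH:4]=[CH:5]/[N+](=O)[O-]>>CO[C@@H:4]1[N:7](c2cccc(F)c2)[N:2]=[N:6][C@H:5]1[N+](=O)[O-]`. Nothing is cut outright, but C4-C5 and N2-N7 each drop to a single bond. As drawn, from left to right, this step is a 1,3-dipolar cycloaddition of an azide to an alkene.

Let us read the two partners. N7 is the azide nitrogen that carries the fluorinated benzene ring, N2 is the central nitrogen and N6 is the terminal one. On the alkene, C4 bears the methoxy group and C5 bears the nitro group. N7 goes to the carbon with the methoxy group and N6 goes to the carbon with the nitro group, so the atoms N7, N2, N6, C5 and C4 make up a five-membered ring in the product. Each of the two carbons keeps its hydrogen, and both are drawn as stereocentres.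

The saddle point and the minima on both sides are optimised at B3LYP-D3(BJ)/def2-SVP, and every other level we look at is a single point on those structures. So three questions go on the board. How high is the barrier at each level? What does the reaction energy come to at each level? And how far does each single-point barrier stand from the one at the geometry's own level?

We begin with the barrier. Here the level is B3LYP-D3(BJ)/def2-SVP in the gas phase, energies are told in electronic energy and a barrier is measured from the separated molecules, save where something else is named. The calculation finds a barrier of 13.9 kcal/mol at B3LYP-D3(BJ)/def2-SVP in the gas phase, in electronic energy, above the separated molecules. The first single point brings a barrier of 20.7 kcal/mol at B3LYP/6-31G(d)//B3LYP-D3(BJ)/def2-SVP in the gas phase, in electronic energy, above the separated molecules. The second one carries a barrier of 17.0 kcal/mol at M06-2X/6-31G(d)//B3LYP-D3(BJ)/def2-SVP in the gas phase, in electronic energy, above the separated molecules. The third one yields a barrier of 22.5 kcal/mol at M06-2X/def2-TZVP//B3LYP-D3(BJ)/def2-SVP in the gas phase, in electronic energy, above the separated molecules.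

Now we turn to the product side of the board. We write down a -21.7 kcal/mol reaction energy at B3LYP-D3(BJ)/def2-SVP in the gas phase, in electronic energy, between the separate, relaxed molecules of the two sides. Beside it goes a -14.7 kcal/mol reaction energy at B3LYP/6-31G(d)//B3LYP-D3(BJ)/def2-SVP in the gas phase, in electronic energy, between the separate, relaxed molecules of the two sides. The next entry is a -29.0 kcal/mol reaction energy at M06-2X/6-31G(d)//B3LYP-D3(BJ)/def2-SVP in the gas phase, in electronic energy, between the separate, relaxed molecules of the two sides. The closing entry is a -21.7 kcal/mol reaction energy at M06-2X/def2-TZVP//B3LYP-D3(BJ)/def2-SVP in the gas phase, in electronic energy, between the separate, relaxed molecules of the two sides.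

That leaves the third question, and we take the barriers again in the same order.

With B3LYP-D3(BJ)/def2-SVP as the reference, B3LYP/6-31G(d)//B3LYP-D3(BJ)/def2-SVP gives a barrier, counted from the separated molecules, that is 6.8 kcal/mol higher, in electronic energy in the gas phase. For the second single point, with B3LYP-D3(BJ)/def2-SVP as the reference, M06-2X/6-31G(d)//B3LYP-D3(BJ)/def2-SVP gives a barrier, counted from the separated molecules, that is 3.1 kcal/mol higher, in electronic energy in the gas phase. For the third, with B3LYP-D3(BJ)/def2-SVP as the reference, M06-2X/def2-TZVP//B3LYP-D3(BJ)/def2-SVP gives a barrier, counted from the separated molecules, that is 8.6 kcal/mol higher, in electronic energy in the gas phase.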